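The step as drawn is `CO[B:9](OC)[CH2:8]/[CH:4]=[CH:6]/Cl.FC(F)[CH:2]=[O:7]>>CO[B:9](OC)[O:7][C@H:2](C(F)F)[C@@H:6](Cl)[CH:4]=[CH2:8]`. As drawn, from left to right, this step is an allylboration of an aldehyde. The boron compound carries two methoxy groups on B9, and B9 is also bonded to the methylene carbon C8. C8 is joined to C4, C4 is double-bonded to C6, and C6 bears a chlorine atom and a hydrogen. The aldehyde is difluoroacetaldehyde: its carbonyl carbon C2 bears a hydrogen and a difluoromethyl group, and its carbonyl oxygen is O7. Two bonds form: C6-C2 links the carbon skeletons of the two molecules, and B9-O7 links boron to the carbonyl oxygen. C8-B9 breaks. C6-C4 drops to a single bond, C4-C8 rises to a double bond, and O7-C2 drops to a single bond. In the product, C6 bears the chlorine atom, a hydrogen and a terminal vinyl group, C2 bears the difluoromethyl group and O7, and B9 bears three oxygen atoms. On geometries from B3LYP-D3(BJ)/def2-SVP throughout: electronic energies in the gas phase, with barriers from the separated molecules. This step's numbers are for its boat transition state. +1.7 kcal/mol: by so much this step's barrier moves from M06-2X/def2-TZVP, 11.2 kcal/mol, to ωB97M-V/def2-TZVP, 12.9 kcal/mol. Eight of ten of the 56 steps of its class computed alike show a move between +1.6 kcal/mol and +2.6 kcal/mol, with a median of +2.1 kcal/mol: this step lies inside that span. For a next step of this class computed alike, add the class's median to its barrier at M06-2X/def2-TZVP and allow 0.5 kcal/mol either way for the barrier at ωB97M-V/def2-TZVP: of the steps counted, eight of ten or more bear that out. Two distances for this step: 1.7 kcal/mol between its barriers at M06-2X/def2-TZVP and at ωB97M-V/def2-TZVP as they stand, 0.4 kcal/mol once the median is added (13.3 kcal/mol): the latter is within the allowance. The 56 steps counted include this step.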